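`C[Se@@:1](=[O:8])[C:6](C)(C)[CH2:5]CC(F)F`

In `C[Se@:1](=[O:8])[C:6](C)(CCC(F)F)[CH3:7]` the selenium atom Se1 carries a methyl group and the oxygen O8, and its third neighbour is the carbon C6. Besides Se1, C6 bears two methyl groups and a chain of three carbons, and it has no hydrogen of its own. The two fluorine atoms stand on the end carbon of that chain, and that carbon is bonded neither to C6 nor to C5. C5 is the methylene carbon of the chain joined directly to C6, and C7 is one of the two methyl carbons on C6. The hydrogen that moves to O8 comes from a neighbour of C6, and the fork lies in which neighbour gives it up.

The methyl hydrogen path is drawn as `C[Se@:1](=[O:8])[C:6](C)(CCC(F)F)[CH3:7]>>C[Se:1][OH:8].C[C:6](CCC(F)F)=[CH2:7]`. Here H7 travels from C7 to O8: H7-O8 forms, H7-C7 and C6-Se1 break, C7-C6 rises to a double bond, and Se1-O8 drops to a single bond. The methylene hydrogen path is drawn as `C[Se@@:1](=[O:8])[C:6](C)(C)[CH2:5]CC(F)F>>C[Se:1][OH:8].C[C:6](C)=[CH:5]CC(F)F`. Here H5 travels from C5 to O8: H5-O8 forms, H5-C5 and C6-Se1 break, C5-C6 rises to a double bond, and Se1-O8 drops to a single bond. The reactants drawn for these paths are mirror images, but either enantiomer can take either path. Both paths release `C[Se:1][OH:8]`, in which the methyl group stays on Se1. The alkene is `C=C(C)CCC(F)F` on the first path, with its double bond at the end of the carbon skeleton, and `CC(C)=CCC(F)F` on the second, with its double bond inside the chain.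

The forecaster reasoned that the cyclic transition state would need the breaking carbon-hydrogen bond eclipsed with the carbon-selenium bond. It expected that a methyl group could bring any of its three hydrogens into position at almost no cost. The forecaster thought that the chain on C5 would have to eclipse a methyl group on C6 across the forming double bond. The more substituted alkene was expected to lend its transition state some stabilisation, but the forecaster judged that the eclipsing would outweigh that gain. The forecaster expected that the methyl hydrogen path would have the lower barrier. Here the level is ωB97M-V/def2-TZVP//B3LYP-D3(BJ)/def2-SVP in the gas phase, energies are told in electronic energy and a barrier is measured from the reactant at its lowest located minimum, save where something else is named. The blind forecast that the methyl hydrogen path would have the lower barrier does not hold: the barrier in electronic energy above the reactant at its lowest located minimum at ωB97M-V/def2-TZVP//B3LYP-D3(BJ)/def2-SVP in the gas phase on the methyl hydrogen path, 24.4 kcal/mol, and that on the methylene hydrogen path, 23.7 kcal/mol, are about the same.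

Three bonds on each path are drawn as changing, so the same questions apply to each saddle point: how long are these bonds, and how far have they come? The bond orders are of Wiberg's kind, in the IAO basis, at B3LYP-D3(BJ)/def2-SVP. The optimised structure for the transfer of H7 has 1.33 Å for H7-O8 and 1.29 Å for H7-C7 and 2.56 Å for C6-Se1 at the transition state of the methyl hydrogen path. H7-O8 has covered 42% of the way to its product bond order, and H7-C7 has covered 44% of the way to its product bond order. H7-C7 and H7-O8 are about equally far along at the transition state of the methyl hydrogen path, and C6-Se1 and H7-C7 are about equally far along at the transition state of the methyl hydrogen path.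

Now the chain hydrogen. The optimised structure for the transfer of H5 has 1.34 Å for H5-O8 and 1.28 Å for H5-C5 and 2.57 Å for C6-Se1 at the transition state of the methylene hydrogen path. H5-O8 has covered 43% of the way to its product bond order, and H5-C5 has covered 45% of the way to its product bond order. At the transition state of the methylene hydrogen path, H5-C5 and H5-O8 are about equally far along. The two paths are about the same in the C6-Se1 distance and the share of its change in bond order that C6-Se1 has made, all at the transition state. The transition state is central in both paths.

The energies of the fork come next. The barrier in electronic energy above the reactant at its lowest located minimum at ωB97M-V/def2-TZVP//B3LYP-D3(BJ)/def2-SVP in the gas phase of the methylene hydrogen path and that of the methyl hydrogen path lie 0.7 kcal/mol apart, which counts as about the same. The methylene hydrogen path and the methyl hydrogen path lie too close to name a winner. What of the two sides of each reaction as a whole, with the alkene and the selenium product apart? The reaction energy in electronic energy between the separate, relaxed molecules of the two sides at ωB97M-V/def2-TZVP//B3LYP-D3(BJ)/def2-SVP in the gas phase on the methyl hydrogen path, 0.8 kcal/mol, and that on the methylene hydrogen path, -0.2 kcal/mol, are about the same. One comparison remains. The barrier in electronic energy above the reactant at its lowest located minimum at B3LYP-D3(BJ)/def2-SVP in the gas phase on the methyl hydrogen path, 17.9 kcal/mol, and that on the methylene hydrogen path, 17.1 kcal/mol, are about the same.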